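What could the forecaster see, and what could it not? It saw the structures, the bonds that change, the level and the medium, and it saw none of the calculation's numbers. The drawing it worked from is `Fc1ccccc1[C:5]#[N+:7][O-:6].FC(F)(F)[C:8]#[CH:3]>>Fc1ccccc1-[c:5]1[n:7][o:6][cH:3][c:8]1C(F)(F)F`. The step drawn here, read from left to right, is a 1,3-dipolar cycloaddition of a nitrile oxide to an alkyne. Partner A is `[O-:6][N+:7]#[C:5]c1ccccc1F`, which bears C5, O6 and N7, and partner B is `[CH:3]#[C:8]C(F)(F)F`, which bears C3 and C8.

What can anyone read off this drawing? In partner A, C5 carries the fluorophenyl ring and is triple-bonded to N7, and N7 carries O6. N7 bears the positive formal charge and O6 the negative one. In partner B, C3 carries a hydrogen, C8 carries the trifluoromethyl group, and C3 and C8 are triple-bonded. Two bonds form, C5-C8 and O6-C3, and they close a ring of five atoms: C5, N7, O6, C3 and C8. The drawing leaves several things open: how long those two bonds are at the transition state, how much of each exists there, and how high the climb is.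

The forecaster reasoned that the trifluoromethyl group would lower the frontier orbitals of the alkyne. It reasoned that the filled orbital of the nitrile oxide should have its largest coefficient on O6 and that the empty orbital of the alkyne should have its largest on C3. The pairing of O6 with C3 was thought to be the favourable one. The forecaster inferred a value for the free-energy barrier from the activated alkyne, the orbital pairing and the entropy that should be lost. It expected both forming bonds to stay long at the transition state. The forecaster thought O6-C3 would be somewhat shorter than C5-C8, since O6 and C3 should be the more reactive pair. The forecaster concluded that the transition state would be early, since the forming bonds should remain well above their final lengths.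

Each of these claims needs checking, and the distances come first. The optimised structure has C5-C8 measuring 2.28 Å at the transition state. The forecast of 2.30 Å for C5-C8 is 0.02 Å longer than the calculated value and counts as a hit. The second forming bond needs the same check, and the same structure has O6-C3 measuring 2.21 Å. The forecast of 2.15 Å for O6-C3 is 0.06 Å shorter than the calculated value and counts as a hit. What is the yardstick for such distances? The finished ring supplies it, with C5-C8 measuring 1.44 Å at the product end of the path and O6-C3 measuring 1.33 Å.

A distance leaves open how much bond stands behind it, so that has to be asked next. By bond order is meant the Wiberg bond order in the IAO basis, by charge the IAO charge, at B3LYP-D3(BJ)/def2-SVP. The forming bonds come to C5-C8 with a bond order of 0.23 at the transition state and O6-C3 with a bond order of 0.24. The other three bonds among the reacting atoms show N7-O6 with a bond order of 1.42, C5-N7 with a bond order of 2.12 and C8-C3 with a bond order of 2.58. How far along the way does that put the new bonds? On average the two forming bonds stand at 19% of their change in bond order. The blind forecast that the transition state would be early holds: this is an early transition state.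

Now the energies, and a sceptic wants the terms behind them. What does it cost to bend the two molecules into this geometry, and what comes back? What follows is free energy (low modes after Grimme, 1 M) at ωB97M-V/def2-TZVP on geometries from B3LYP-D3(BJ)/def2-SVP in the gas phase, with each barrier counted from the separated molecules, wherever nothing else is named. The balance starts from electronic terms: the 16.4 kcal/mol of electronic energy to distort partner A, the 7.2 kcal/mol of electronic energy to distort partner B and the electronic interaction energy of -16.9 kcal/mol between them add up to the barrier of 6.7 kcal/mol in electronic energy above the separated molecules at B3LYP-D3(BJ)/def2-SVP in the gas phase. Of the two costs, the electronic distortion energy of partner B at B3LYP-D3(BJ)/def2-SVP in the gas phase, 7.2 kcal/mol, is smaller than that of partner A, 16.4 kcal/mol. What does the whole step deliver once the ring is closed? The calculation arrives at a -71.4 kcal/mol reaction energy between the separate, relaxed molecules of the two sides, in free energy (low modes after Grimme, 1 M) at ωB97M-V/def2-TZVP//B3LYP-D3(BJ)/def2-SVP in the gas phase. One quantity remains to be pinned down, the climb itself. The step carries a 22.3 kcal/mol barrier above the separated molecules, in free energy (low modes after Grimme, 1 M) at ωB97M-V/def2-TZVP//B3LYP-D3(BJ)/def2-SVP in the gas phase. The blind forecast of 22.0 kcal/mol for the barrier in free energy (low modes after Grimme, 1 M) above the separated molecules at ωB97M-V/def2-TZVP//B3LYP-D3(BJ)/def2-SVP in the gas phase lies 0.3 kcal/mol under the calculated value and counts as a hit.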